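`[CH:8]#[N+:1][CH2-:2].C1C[C:4](=[O:5])C1>>C1C[C:4]2(C1)[CH:8]=[N:1][CH2:2][O:5]2`

`C[C:8]#[N+:1][CH2-:2].C1C[C:4](=[O:5])C1>>C[C:8]1=[N:1][CH2:2][O:5][C:4]12CCC2`

Taken from left to right as drawn, the one reaction is a 1,3-dipolar cycloaddition of a nitrile ylide to a carbonyl group and so is the other.

One group separates the two: C8 carries a hydrogen atom in the hydrogen member and a methyl group in the methyl member. The left-hand side of each holds two molecules. One is a nitrile ylide with the atom chain C8, N1, C2, the formal positive charge on N1 and the formal negative charge on the methylene carbon C2. The other is cyclobutanone, with C4 as its carbonyl carbon and O5 as its oxygen. The right-hand side of each is one neutral molecule: a five-membered ring holding one oxygen and one nitrogen, sharing a spiro carbon with a four-membered carbon ring. In both members C8-C4 forms, C2-O5 forms, and C4-O5 drops to a single bond. The triple bond of the ylide is a double bond on the right-hand side. The varied group sits directly on C8, an atom whose bonds change, on both sides: on the left at the end of the ylide, on the right on the ring carbon bonded to C4.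

Which member has the lower, that is the more negative, reaction energy is said only for differences above 1.0 kcal/mol; gas phase and electronic energy are common to the four reaction energies; the structures of reactants and products were optimised once, at B3LYP-D3(BJ)/def2-SVP, and both levels use them; for both members the reaction energy is taken between the separate, relaxed molecules of the two sides, right-hand side less left-hand side.

The hydrogen member's reaction energy at B3LYP-D3(BJ)/def2-SVP amounts to -52.2 kcal/mol, the methyl member's to -54.3 kcal/mol: a difference of 2.1 kcal/mol, and the methyl member lies lower.

At B3LYP-D3(BJ)/def2-TZVP the hydrogen member shows a reaction energy of -47.8 kcal/mol, the methyl member one of -49.5 kcal/mol, so that the methyl member lies 1.7 kcal/mol lower.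

On paper, the methyl member's reaction forwards and the hydrogen member's backwards add up to an exchange, whose energy is the methyl member's reaction energy less the hydrogen member's.

The hydrogen member's reaction energy shifts by +4.4 kcal/mol between B3LYP-D3(BJ)/def2-SVP and B3LYP-D3(BJ)/def2-TZVP; the methyl member's shifts by +4.8 kcal/mol: the difference goes from -2.1 kcal/mol to -1.7 kcal/mol, a change of 0.4 kcal/mol.

In this class, where 35 pairs of 33 reactions are counted, the median sizes are 4.8 kcal/mol for the shift of a reaction energy and 0.7 kcal/mol for the change of a difference; in eight pairs out of ten the change stays at 1.0 kcal/mol or less; for the 25 pairs that can be ranked at B3LYP-D3(BJ)/def2-SVP, the ranking at B3LYP-D3(BJ)/def2-TZVP is the same in 19, reversed in none and too close to call in 6; this pair was itself counted.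

In the case of one more pair from this class, the difference at B3LYP-D3(BJ)/def2-SVP serves as the estimate at B3LYP-D3(BJ)/def2-TZVP, to within 1.0 kcal/mol eight times out of ten; the lower member stays the lower in 19 of 25 pairs that can be ranked; one reaction energy alone shifts by 4.8 kcal/mol in the median, at least double the 0.7 kcal/mol of a difference; the 1.0 kcal/mol reflects how the differences scatter, not how accurate either level is.

For this pair the rule is off by 0.4 kcal/mol, a miss within the 1.0 kcal/mol that covers eight pairs in ten; and the methyl member keeps the lower reaction energy from B3LYP-D3(BJ)/def2-SVP to B3LYP-D3(BJ)/def2-TZVP.

How often such an estimate holds was counted on some computed cases of the class; for further cases it may hold less often.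

The reaction energies are better taken from ωB97M-V/def2-TZVP, which on the same geometries gives -58.1 kcal/mol for the hydrogen member and -60.7 kcal/mol for the methyl member.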